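Two molecules react in one step: `C[C:4](=[C:6]=O)[CH2:3]O.O=[C:7]=[NH:1]>>C/[C:4]([C:6](=O)[C:7](=O)[NH2:1])=[CH:3]\O`. How high is the barrier, and where between the two sides does the transition state stand? The convention for the answer is this: what follows is electronic energy at B3LYP-D3/TZVP in the gas phase wherever nothing else is named, with each barrier counted from the separate reactants, each as the data set optimised it on its own. The energies are the RGD1 data set's own, at B3LYP-D3/TZVP; the set assigned the saddle point to this reaction with a trained classifier and reports no path followed from it at a DFT level; bond orders and charges are ours, at B3LYP-D3(BJ)/def2-SVP on the data set's geometries.

Which bonds change? The ketene `C[C:4](=[C:6]=O)[CH2:3]O` carries a methyl group and a hydroxymethyl group on C4, and H3 sits on the hydroxymethyl carbon C3. The other reactant is `[NH:1]=[C:7]=O`, with C7 between an oxygen and N1. In the product `C/[C:4](=[CH:3]\O)[C:6](=O)[C:7]([NH2:1])=O` C6 is bonded to C7 and the former H3 sits on N1. So C6-C7 forms, N1-H3 forms and C3-H3 breaks. As drawn, C6-C4 drops to a single bond, C4-C3 rises to a double bond, and C7-N1 drops to a single bond.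

What shape does the saddle point have? The atoms H3, C3, C4, C6, C7 and N1 close a ring of six, so one hydrogen changes hands across a ring while a carbon-carbon bond closes on the other side of it.

How high should the barrier be? The forecaster reasoned that the carbon of the second reactant is strongly electrophilic, so that the carbon-carbon bond should form readily. It thought that the hydroxyl group on C3 would weaken the bond to H3 and would stabilise the new enol double bond. Against this, the forecaster held that moving an allylic hydrogen would still cost energy and, mistakenly, that both partners would give up a cumulene stabilisation, when in fact cumulated double bonds make a ketene reactive rather than stable. It therefore expected one barrier below that of a plain thermal ene reaction and above that of the easy ketene cycloadditions.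

For this case the calculation gives a barrier of 46.0 kcal/mol in electronic energy at B3LYP-D3/TZVP in the gas phase (above the separate reactants, each as the data set optimised it on its own). On the height of the climb: the blind forecast of 32.0 kcal/mol for the barrier in electronic energy at B3LYP-D3/TZVP in the gas phase (above the separate reactants, each as the data set optimised it on its own) came out 14.0 kcal/mol too low.

What lies on the other side? The calculation gives a reaction energy of -30.9 kcal/mol in electronic energy at B3LYP-D3/TZVP in the gas phase (between the molecules of the two sides, each as the data set optimised it on its own). For the way back it gives a reverse barrier of 76.9 kcal/mol in electronic energy at B3LYP-D3/TZVP in the gas phase (above the product as the data set optimised it on its own).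

Where does H3 sit at the saddle point? The forecaster expected the hydrogen transfer to be roughly synchronous with the carbon-carbon bond formation. It guessed that H3 would stand roughly in the middle between C3 and N1, with the breaking bond a shade further gone because the enol should be strongly stabilised.

The calculated geometry shows lengths of 2.00 Å for C6-C7 and 1.41 Å for N1-H3 and 1.29 Å for C3-H3 at the transition state. On the new bond to nitrogen: the forecast of 1.38 Å for N1-H3 came out 0.03 Å too short, which counts as a hit. On the bond that breaks: the forecast of 1.33 Å for C3-H3 came out 0.04 Å too long, which counts as a hit.

How far has each bond come? A word on the quantities is needed here: the charges are IAO charges and the bond orders are of Wiberg's kind, in the IAO basis, at B3LYP-D3(BJ)/def2-SVP on the data set's geometries. On the three bonds as a group: on average the three forming and breaking bonds stand at 44% of their change in bond order at the transition state. The ring as a whole shows a synchronicity of 0.96 at the transition state. On the position of the saddle point between the two sides: this is a central transition state.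

In short: a barrier of 46.0 kcal/mol in electronic energy at B3LYP-D3/TZVP in the gas phase (above the separate reactants, each as the data set optimised it on its own); a central transition state. A second calculation, at the more reliable ωB97M-V/def2-TZVP//B3LYP-D3(BJ)/def2-SVP and with each molecule at its lowest located minimum, gives this step a forward barrier of 53.9 kcal/mol.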